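The forecaster had the structures in front of it and the list of bonds that change, but no number from the calculation: no energy, no length, no bond order. The step as drawn is `COC(=O)C[C:1]#[CH:6].C[BH:5]C>>COC(=O)C[C:1](=[CH2:6])[B:5](C)C`. As drawn, from left to right, this step is a hydroboration of an alkyne by a free monomeric borane, boron and hydrogen adding to one side over four centres. Partner A is `[CH:6]#[C:1]CC(=O)OC`, which bears C1 and C6, and partner B is `C[BH:5]C`, which bears B5 and H5. Reading the drawing, two bonds form, C1-B5 and C6-H5, and one breaks, B5-H5. C1-C6 is drawn triple on the left and double on the right. Boron ends up bonded to C1, the alkyne carbon that carries the methylene with the ester group beyond it, and H5 ends up on the terminal carbon C6.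

The forecaster pictured the borane coming at the triple bond side-on. It reasoned that the empty boron orbital would reach the pi cloud easily, so the boron-carbon contact should develop first and the hydride transfer should trail it. It thought boron on the substituted carbon C1 would be the less comfortable direction of addition. It also expected hydride delivery to C6 to get a little less help than delivery to the other carbon would. The ester group was expected to damp the pi bond slightly and to stay away from boron. The forecaster judged that the two methyl groups would make boron a weaker Lewis acid, and that the barrier should be clearly above that of the parent borane. The forecaster concluded that the transition state would be early because the step should be strongly exothermic and the boron-carbon bond should lead. It expected C1-B5 to stay well above its final length, C6-H5 to be long and B5-H5 to be only modestly stretched.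

The place to begin is the geometry of the transition state, starting with the new bond to boron. The calculation ends the path with C1-B5 measuring 1.58 Å at the product end of the path, and its saddle point has C1-B5 measuring 1.81 Å at the transition state. The forecast of 1.78 Å for C1-B5 was 0.03 Å too short, which counts as a hit.

Over at the terminal carbon, the path ends with C6-H5 measuring 1.09 Å at the product end of the path, and the saddle point has C6-H5 measuring 1.87 Å at the transition state. On this distance, the forecast of 1.62 Å for C6-H5 was 0.25 Å too short. The bond that has to break shows B5-H5 measuring 1.21 Å at the reactant end of the path and B5-H5 measuring 1.24 Å at the transition state.

Lengths alone leave open how far each bond has travelled, so bond orders come next. Here by bond order is meant the Wiberg bond order in the IAO basis, by charge the IAO charge, at B3LYP-D3(BJ)/def2-SVP. The saddle point has a C1-B5 bond order of 0.51 at the transition state, a C6-H5 bond order of 0.11 and a B5-H5 bond order of 0.77. The alkyne carbons have a C1-C6 bond order of 2.31.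

How far along the way does that put each bond? C1-B5 has covered 47% of the way to its product bond order, and C6-H5 has covered 12% of the way to its product bond order. B5-H5 has covered 20% of the way to its product bond order. On average the three forming and breaking bonds stand at 26% of their change in bond order. The blind forecast that the transition state would be early holds: this is an early transition state. At the transition state, C6-H5 is less advanced than C1-B5, and at the transition state, B5-H5 is less advanced than C1-B5. Along the path C1-B5 changes before C6-H5, and along the path the bonds change in one stage.

The motion over the top can be read from the vibration at the saddle point, which has a single imaginary frequency of 227i cm-1. Looking at that motion bond by bond, C6-H5 makes up 76% of the stretching of the three forming and breaking bonds in the imaginary mode, and C1-B5 makes up 23% of the stretching of the three forming and breaking bonds in the imaginary mode. B5-H5 makes up 1% of the stretching of the three forming and breaking bonds in the imaginary mode.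

Next comes the electron count. Partner A has given up 0.24 e of charge at the transition state, and partner B has taken up 0.24 e of charge at the transition state. At boron itself the calculation has B5 with a charge of 0.20 e at the reactant end of the path and B5 with a charge of 0.02 e at the transition state. The separate partners offer the HOMO of partner A at -7.3 eV at B3LYP-D3(BJ)/def2-SVP and the LUMO of partner B at -0.7 eV at B3LYP-D3(BJ)/def2-SVP, alongside the HOMO of partner B at -8.3 eV at B3LYP-D3(BJ)/def2-SVP and the LUMO of partner A at 0.0 eV at B3LYP-D3(BJ)/def2-SVP. The gap from the HOMO of partner B to the LUMO of partner A at B3LYP-D3(BJ)/def2-SVP, 8.4 eV, is larger than the gap from the HOMO of partner A to the LUMO of partner B at B3LYP-D3(BJ)/def2-SVP, 6.6 eV.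

That leaves the energy of the step. Unless something else is named, an energy here is an electronic energy at ωB97M-V/def2-TZVP on geometries from B3LYP-D3(BJ)/def2-SVP in the gas phase, and a barrier is counted from the complex of the two partners. Across the whole step the calculation gives a reaction energy in electronic energy between the minima at the two ends of the path at ωB97M-V/def2-TZVP//B3LYP-D3(BJ)/def2-SVP in the gas phase that comes to -45.7 kcal/mol. The climb to the saddle point comes out as a barrier in electronic energy above the complex of the two partners at ωB97M-V/def2-TZVP//B3LYP-D3(BJ)/def2-SVP in the gas phase that comes to 5.8 kcal/mol. The blind forecast of 9.5 kcal/mol for the barrier in electronic energy above the complex of the two partners at ωB97M-V/def2-TZVP//B3LYP-D3(BJ)/def2-SVP in the gas phase was 3.7 kcal/mol too high.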